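What the forecaster could see were the drawn structures, the list of bonds that change and the method; what it could not see was any number from the calculation. The reactant is `C=COC=O`, written with labels as `C=[CH:3][O:1][CH:2]=O`. The products are `O=[C:2]=[O:1]` and `C=[CH2:3]`. Reading the drawings side by side, C3-H2 forms, C2-H2 breaks and C3-O1 breaks. The reacting atoms C3, O1, C2 and H2 make up a ring of four atoms at the transition state. H2 is the formyl hydrogen on C2 in the reactant and sits on the vinyl carbon C3 in the product.

The forecaster reasoned that a four-membered arrangement of this kind would be electronically unfavourable and should cost a great deal of energy. It reasoned that the vinyl carbon should make the bond from C3 to O1 stronger, since the oxygen lone pair would be conjugated with the double bond. The forecaster thought that the hydrogen might find some help in reaching C3 through the pi system. It judged that a front-side substitution at a vinyl carbon would be demanding all the same. The forecaster expected the bond from C2 to H2 to be moderately stretched at the saddle point. The bond from C3 to O1 was expected to be stretched substantially, because the forecaster thought that it would have to loosen before the hydrogen could reach C3. On the look of the transition state, the forecaster argued that the stability of the carbon dioxide product would pull it toward the reactant side. It argued that the height of the barrier and the amount of carbon-oxygen cleavage would pull the other direction, and it concluded that the bond changes should be about evenly advanced.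

Bond orders (Wiberg, IAO basis) and IAO charges are ours, at B3LYP-D3(BJ)/def2-SVP on the geometries of the RGD1 data set. The saddle point and the energies are that set's own: electronic energies at B3LYP-D3/TZVP in the gas phase, each side as the set optimised it, each molecule on its own. The set assigned the saddle point to this reaction with a trained classifier, and it reports no path followed from it at a DFT level.

I begin with the hydrogen that changes hands. The optimised saddle point has a C2-H2 distance of 1.29 Å at the transition state. On that bond, the forecast of 1.35 Å for C2-H2 is 0.06 Å longer than the calculated value and counts as a hit. On the receiving side the same structure shows a C3-H2 distance of 1.45 Å. Next is the carbon-oxygen bond that has to go, and here the geometry shows a C3-O1 distance of 1.91 Å. The forecast of 1.95 Å for C3-O1 is 0.04 Å longer than the calculated value and counts as a hit.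

Bond orders give a second view of the same picture. The hydrogen is held by a C2-H2 bond order of 0.49 and a C3-H2 bond order of 0.34. Between carbon and oxygen there is a C3-O1 bond order of 0.36, and inside the carbon dioxide unit being made there is a C2-O1 bond order of 1.40. Turned into shares of each bond's change: C3-O1 has made 64% of its change in bond order, and C2-H2 has made 45% of its change in bond order. For the new bond, C3-H2 has made 36% of its change in bond order. Over all of them, the three forming and breaking bonds have made 48% of their change in bond order on average. As to where that places the saddle point, the blind forecast that the transition state would be central holds: this is a central transition state.

Now the energies. For the step as a whole the calculation finds a reaction energy of -18.3 kcal/mol. The back reaction has a reverse barrier above the separate products that comes to 95.9 kcal/mol. In the forward direction the molecule faces a barrier of 77.6 kcal/mol above the reactant. For this number, the blind forecast of 76.0 kcal/mol for the barrier lies 1.6 kcal/mol under the calculated value and counts as a hit.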